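`CC(C)CC1([S@H+:5][SiH2-:1])CC1>>CC(C)CC1([S:5][SiH3:1])CC1`

`CC(C)(C)C1([S@@H+:5][SiH2-:1])CC1>>CC(C)(C)C1([S:5][SiH3:1])CC1`

As drawn, from left to right, either reaction is a shift of a hydrogen from sulfur to silicon in the Lewis adduct of a silylene with a single thiol molecule, the second half of the insertion into the S-H bond, computed in the gas phase.

The single change between the two structures is the alkyl group on the cyclopropane ring: the isobutyl member carries an isobutyl group, joined through its methylene carbon, and the tert-butyl member carries a tert-butyl group, joined through its quaternary carbon. In each reactant, S5 bears a formal positive charge and the hydrogen H5, while Si1, bonded to S5, bears a formal negative charge and two other hydrogens. In both members Si1-H5 forms and S5-H5 breaks. One ring carbon bears both the alkyl group and S5, which places the changed group next to an atom that loses a bond. Each product has no formal charges: it is a sulfide in which S5 links that ring carbon to a silyl group, and Si1 holds three hydrogens, the former H5 among them.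

A gap is called only where it is larger than 1.0 kcal/mol; the geometries come from the gas phase for both media; the barriers are given in electronic energy, all of them at B3LYP-D3(BJ)/def2-SVP; for either member a barrier is the height above the reactant at its lowest located minimum.

In the gas phase the calculation gives 15.3 kcal/mol for the isobutyl member and 17.5 kcal/mol for the tert-butyl member; between the two lies a gap of 2.2 kcal/mol, the isobutyl member being the lower.

For the isobutyl member the barrier in a conductor-like polarizable continuum model of toluene is 17.7 kcal/mol, for the tert-butyl member it is 19.4 kcal/mol: the isobutyl member has the lower barrier, by 1.7 kcal/mol.

Going from the gas phase to the conductor-like model of toluene, the barrier of the isobutyl member moves by +2.4 kcal/mol, that of the tert-butyl member by +1.9 kcal/mol; the gap, the tert-butyl member's barrier less the isobutyl member's, goes from +2.2 kcal/mol to +1.7 kcal/mol: a move of 0.5 kcal/mol.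

With 123 pairs of 117 reactions of this class counted, the same change of medium moves a barrier by 2.1 kcal/mol in the median and a pair's gap by 0.2 kcal/mol, sizes without sign; eight of ten gaps move by 0.4 kcal/mol or less; 50 of the pairs have a gap that is called in the gas phase: in the conductor-like model of toluene the order is kept in 43 of these, turned round in none and too close to call in 7; the class's count takes in this pair too.

As for a further pair of this class, the estimate of the gap in the conductor-like model of toluene is the gap in the gas phase, to within 0.4 kcal/mol in eight cases of ten; against a gap's 0.2 kcal/mol, a barrier's own median move is 2.1 kcal/mol: twice as much or more; the 0.4 kcal/mol comes from the spread of the gaps' moves and says nothing of the error of the continuum model.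

With 0.5 kcal/mol, the move of this pair's gap lies beyond the allowance of 0.4 kcal/mol; the order of the two holds, with the isobutyl member the lower in the gas phase as in the conductor-like model of toluene.

How often such an estimate holds was counted on some computed cases of the class; for further cases it may hold less often.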